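What are the barrier of the step `n1c(Sc2ccc(-n3cccc3)cc2)n(c2c1c(ncn2)N)CCC[C:6]#[CH:2].C1CCCC(C1)[N:7]=[N+:4]=[N-:5]>>n1c(N)c2c(nc1)n(CCC[c:6]1[n:5][n:4][n:7]([cH:2]1)C1CCCCC1)c(Sc1ccc(-n3cccc3)cc1)n2` and the lengths of the forming bonds at its transition state?

The forecaster judged the alkyne to be unactivated, with a simple alkyl tether as its only substituent. The forecaster was given the structures, the changing bonds, the method and what was asked, and no number. It reasoned that the purine and the aryl sulfide groups would be too far away to affect the alkyne electronically. The forecaster judged the azide to be a plain alkyl azide, and it concluded that neither partner would gain polar assistance. The barrier should then be set mainly by bending the azide and the alkyne out of linearity, and bending the azide should be especially costly. The forecaster also reasoned that the barrier would include the loss of the weak attractions holding the partners together. The forecaster pictured the large, polarisable substrate binding its partner through contact with the purine, and it expected this to raise the barrier somewhat.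

For the transition state, the forecaster assumed that N7, the substituted end of the azide, would be the more nucleophilic one. It reasoned that N7 would attack the open terminal carbon C2, so C2-N7 should be ahead. The forecaster reasoned that the alkyl tether on C6 would hold C6-N5 back, and it expected that bond to be the longer one.

In the reactants, C2 carries the hydrogen of the alkyne, and C6 carries the chain of three methylene groups that runs to a ring nitrogen of the purine. N7 carries the cyclohexyl ring, N4 is the central azide nitrogen, and N5 is the terminal one. In the product, C2-N7 and C6-N5 are new bonds.

Read left to right, the step is a cycloaddition of an azide to a terminal alkyne that gives the 1,4-triazole. A neural network potential named OrbMol v2 supplied energies and geometries. The potential was fitted to ωB97M-V with def2-TZVPD. Geometries and energies both carry a correction from a small network taught on related steps at the potential's target DFT level. Gas-phase electronic energy is meant, measured from the complex of the two partners.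

The step comes with a -78.4 kcal/mol reaction energy, from start to end of the path. The computation finds a barrier that comes to 24.3 kcal/mol. The blind forecast of 24.0 kcal/mol for the barrier came out 0.3 kcal/mol too low. A single conformer and arrangement of the partners was followed, and a lower one is not ruled out.

Next come the bonds themselves. Bond orders (Wiberg) and charges stem from GFN2-xTB. The saddle point shows a bond order of 0.24 for C2-N7 at the saddle point and a bond order of 0.26 for C6-N5. The alkyne and azide bonds appear in the same picture, with a bond order of 2.59 for C2-C6, a bond order of 1.48 for N7-N4 and a bond order of 2.05 for N4-N5.

The product side shows C2-N7 of length 1.35 Å at the end of the path and C6-N5 measuring 1.36 Å at the end of the path. The computed saddle point shows C2-N7 measuring 2.16 Å. The forecast of 2.13 Å for C2-N7 came out 0.03 Å too short. The other new bond appears in that structure with C6-N5 at 2.14 Å at the saddle point. The guess of 2.24 Å for C6-N5 was 0.10 Å too long.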